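Bonds to make and break in `C[N-:9][N+:8]#[C:1]C(F)(F)F.C[Se][CH:2]=[CH2:4]>>C[Se][C@@H:2]1[C:1](C(F)(F)F)=[N:8][N:9](C)[CH2:4]1`: C1-C2 and N9-C4 form, C2-C4 drops to a single bond, and C1-N8 is drawn triple on the left and double on the right. The step drawn here, read from left to right, is a 1,3-dipolar cycloaddition of a nitrile imine to an alkene.

The nitrile imine is `C[N-:9][N+:8]#[C:1]C(F)(F)F`. Reading along its chain: a methyl group on N9, which carries the formal negative charge; then N8, which carries the formal positive charge; then the triple bond from N8 to C1; and on C1 a trifluoromethyl group. The alkene is `[CH2:4]=[CH:2][Se]C`, methyl vinyl selenide. C2 is the internal alkene carbon, with one hydrogen and the methylseleno group. C4 is the methylene end, with two hydrogens.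

The pairing as drawn: C1 joins C2, the carbon that carries selenium, and N9 joins C4, the methylene end. No bond breaks outright. N9-N8 is a single line on both sides of the arrow, so the drawing alone shows no change there. At the saddle point the reacting atoms C1, C2, C4, N9 and N8 form a ring of five atoms.

The product has a new five-membered ring of three carbons and two nitrogens, and the formal charges on N8 and N9 are gone. C1 now bears the trifluoromethyl group and a double bond to N8. C2 bears the methylseleno group and a hydrogen, and is a stereocentre, drawn with one configuration. C4 is a ring methylene, and N9 bears its methyl group and three single bonds in all.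

Geometries from B3LYP-D3(BJ)/def2-SVP; on them electronic energies in the gas phase, barriers from the separated molecules. The barrier of this step: 9.6 kcal/mol at M06-2X/def2-TZVP; 7.8 kcal/mol at ωB97M-V/def2-TZVP; the move, -1.8 kcal/mol. Among the 173 steps of its class computed alike the median move is -1.2 kcal/mol; between -1.7 kcal/mol and -0.7 kcal/mol lie eight of ten: this step lies under the lower end of that span. The barrier at M06-2X/def2-TZVP with the class's median added came within 0.5 kcal/mol of the barrier at ωB97M-V/def2-TZVP in eight of ten or more of these steps: allow for as much on a next step of the class. Held against this step: the sum, 8.4 kcal/mol, lies 0.6 kcal/mol from the barrier at ωB97M-V/def2-TZVP, 7.8 kcal/mol: outside the allowance.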